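`CC(C)O[C@@H:2]1[C:4](C)=[CH:9][S:6]1>>CC(C)O/[CH:2]=[C:4](\C)[CH:9]=[S:6]`

`C[C:4]1=[CH:9][S:6][C@H:2]1c1ccco1>>C/[C:4]([CH:9]=[S:6])=[CH:2]\c1ccco1`

Each of the two reactions drawn here, read from left to right, is a four-electron ring opening of a 2H-thiete.

The single change between the two structures is the group on C2: an isopropoxy group, attached through its oxygen, in the isopropoxy member, and a 2-furyl ring, attached through the ring carbon next to the furan oxygen, in the 2-furyl member. Everything else in the two reactants is the same. Each is a four-membered ring of S6, C2, C4 and C9, with S6 bonded to C2 and C9, a double bond between C4 and C9, a methyl group on C4, and one hydrogen each on C2 and C9. One bond breaks in both reactions: S6-C2, which opens the ring. No new bond forms between atoms that were unbonded in the reactant. The double bonds shift: S6-C9 rises to a double bond, C4-C2 rises to a double bond, and C9-C4 drops to a single bond. The changed group sits directly on a reacting atom, C2, the carbon that loses the bond to sulfur. Its own bonds are drawn alike on both sides of each reaction. Each product is an open-chain thioaldehyde, with sulfur at one end of the chain and, at the other, C2 bearing the isopropoxy group or the 2-furyl ring.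

Two barriers that lie 1.0 kcal/mol or less apart count as too close to call; either member's barrier starts from the reactant at its lowest located minimum; the geometries come from B3LYP-D3(BJ)/def2-SVP for both kinds of energy, the harmonic frequencies from the same level; the barriers are given at B3LYP-D3(BJ)/def2-SVP, in the gas phase, all of them; the free energies are for 298.15 K, each molecule taken as an ideal gas at 1 atm. In electronic energy one finds a barrier of 8.8 kcal/mol for the isopropoxy member and of 13.8 kcal/mol for the 2-furyl member: the two lie 5.0 kcal/mol apart, and the isopropoxy member has the lower barrier. The isopropoxy member comes to a barrier of 8.1 kcal/mol in free energy, the 2-furyl member to one of 13.3 kcal/mol; the isopropoxy member's is the lower by 5.2 kcal/mol. With the change of the kind of energy the isopropoxy member's barrier moves by -0.7 kcal/mol and the 2-furyl member's by -0.5 kcal/mol; the 2-furyl member's barrier less the isopropoxy member's makes a gap of +5.0 kcal/mol before the change and of +5.2 kcal/mol after, a move of 0.2 kcal/mol. Among 54 counted pairs that 45 reactions of the class form, barriers move by 0.9 kcal/mol in the median, gaps by 0.2 kcal/mol, each taken without its sign; in eight of ten pairs the gap moves by 0.5 kcal/mol at most; where the gap is called in electronic energy, in 37 pairs, the order holds in free energy in 35, turns in none and is too close to call in 2; this pair is among those counted. Turning to a further pair of the class, what the gap is in electronic energy serves as the estimate in free energy, and eight of ten stay within 0.5 kcal/mol of that; against a gap's 0.2 kcal/mol, a barrier's own median move is 0.9 kcal/mol: twice as much or more; what is counted is what the change of the kind of energy does to a pair's gap, not the error of the harmonic treatment. This pair's own move of the gap, 0.2 kcal/mol, lies within the 0.5 kcal/mol that covers eight cases of ten; the isopropoxy member has the lower barrier in electronic energy and in free energy alike: the order holds.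

How often such an estimate holds was counted on some computed cases of the class; for further cases it may hold less often.

The electronic barriers are better taken from ωB97M-V/def2-TZVP, which on the same geometries gives 14.4 kcal/mol for the isopropoxy member and 22.6 kcal/mol for the 2-furyl member.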